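Start with the groups, on the left of `C[SiH2:8][CH2:4]/[CH:2]=[CH:9]/Br>>C[SiH2:8][C@H:9](Br)[CH:2]=[CH2:4]`: Si8 carries one methyl group and two hydrogens, and its remaining bond goes to C4, a methylene carbon. Next door, C4 is joined to C2, which has one hydrogen and a double bond to C9. C9 bears a bromine and one hydrogen, and the double bond is drawn with C4 and the bromine on opposite sides. This molecule is an allylsilane whose three-carbon chain C4, C2, C9 ends in the bromine-bearing alkene carbon. Silicon moves from one end of that chain to the other in one step: Si8-C4 breaks and Si8-C9 forms. C4-C2 rises to a double bond and C2-C9 drops to a single bond. The product is new at both ends: C9 is now a stereocentre bearing Si8, the bromine and a hydrogen beside C2, and C4 is the methylene end of a terminal alkene.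

For this reaction's class there is a card (the numbers of one class's reactions, counted together), made from 51 reactions that we computed ourselves; as drawn, each is a 1,3-silyl shift of an allylsilane; these reactions all start from an allylsilane with an (E) group at position 3 and one methyl group and two hydrogens on silicon. A barrier counts from the minimum at the reactant end of the path; all energies are electronic, at ωB97M-V/def2-TZVP//B3LYP-D3(BJ)/def2-SVP in the gas phase. The card's median barrier is 47.5 kcal/mol, and eight of ten of its barriers lie between 43.3 kcal/mol and 50.6 kcal/mol. On its own members, one left out at a time, the card's estimate errs by 2.5 kcal/mol on the mean and stays within two kcal/mol for 53% of them. The card's estimate for this reaction, made without it, comes to 47.4 kcal/mol. This reaction's own calculation finds a barrier of 50.6 kcal/mol. The range of eight in ten of the card's barriers has this one at its upper edge, within 0.1 kcal/mol of that end. The estimate came out 3.2 kcal/mol too low, a miss larger than the card's mean error of 2.5 kcal/mol. At the saddle point, in eight of ten of the card's reactions Si8-C9 measures between 2.32 Å and 2.39 Å; the card's estimate is 2.36 Å, the calculated length 2.33 Å; in eight of ten of the card's reactions Si8-C4 measures between 2.34 Å and 2.46 Å; the card's estimate is 2.42 Å, the calculated length 2.40 Å.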